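What is the barrier of the step `[C@@H]12[C@](C(=O)CC[C@@]2([C@H](C(CC1)=C)C/C=C1\C=COC1=O)C)([CH:9]=[O:5])C.C1C[C:7](=[CH:8]CC1)[N:1]1CCC[C@H]1[C:4](=O)[OH:10]>>C[C@@]1([C@@H:9]([C@H:8]2/[C:7](=[N+:1]3\CCC[C@H]3[C:4]([O-:10])=O)CCCC2)[OH:5])[C@H]2[C@@]([C@H](C(CC2)=C)C/C=C2/C(=O)OC=C2)(CCC1=O)C`, and where does H10 stand between O10 and O5 at the saddle?

The forecaster could see the structures, the bonds that change, the level and the medium; it could see no number of the calculation. In kind, the step is an addition of a proline enamine to an aldehyde.

C9 is the aldehyde carbon of the substrate, and C8 is the enamine carbon of the cyclohexanone proline enamine, which carries the carboxylic acid group on its proline ring. C9-C8 forms, O5-H10 forms and H10-O10 breaks. In the product O5 is a hydroxyl oxygen, N1 bears a positive formal charge and O10 bears a negative one.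

The forecaster reasoned that charge separation would be costly in the gas phase. It argued that the acid must activate the carbonyl as the new bond forms. To the forecaster, a bare alkoxide on O5 would be more basic than the carboxylate near the iminium. It expected H10 near the centre between O10 and O5 and leaning toward O5, with O5-H10 shorter than H10-O10.

The forecaster reasoned that the two partners would gain from the attraction between acid and aldehyde and from dispersion contact. That gain should offset much of the cost of forming the carbon-carbon bond and separating charge. The forecaster judged that the quaternary ring carbon beside C9 would impede the approach of C8. A mild inductive pull from the adjacent ketone should leave that obstacle in place. The forecaster concluded that the barrier would be the balance of these terms.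

OrbMol v2 (a neural network potential) produced energies and geometries. For this step, values are gas-phase electronic energy, measured from the separate molecules. The drawn reaction carries a -7.3 kcal/mol reaction energy, between the separate, relaxed molecules of the two sides. The climb to the transition state comes out as a barrier of 4.1 kcal/mol. The blind guess of 4.0 kcal/mol for the barrier proved 0.1 kcal/mol too low. The path was followed from one starting conformer.

Next comes the geometry of the saddle point. The Wiberg bond orders were taken from GFN2-xTB. The new bond between the partners appears there as C9-C8 measuring 1.96 Å at the transition state, with a bond order of 0.49 for C9-C8. Set beside it stands C9-C8 measuring 1.59 Å in the path's last minimum. The enamine unit shows a bond order of 1.29 for C7-C8 in the transition state and a bond order of 1.40 for N1-C7. The aldehyde and the acid group show a bond order of 1.40 for C9-O5 and a bond order of 1.25 for O10-C4.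

The remaining question is the position of H10. Its two bonds at the transition state have a bond order of 0.18 for O5-H10 and a bond order of 0.65 for H10-O10. On the side of O5, the optimised structures have O5-H10 of length 1.00 Å in the path's last minimum and O5-H10 measuring 1.44 Å at the saddle point. The forecast of 1.17 Å for O5-H10 lay 0.27 Å too short. On the side of O10, the calculation shows H10-O10 at 0.98 Å in the path's first minimum and H10-O10 measuring 1.05 Å in the transition state. The forecast of 1.25 Å for H10-O10 proved 0.20 Å too long. The potential approximates ωB97M-V in def2-TZVPD. A fit to DFT on similar steps lowered the energy of the saddle point by three tenths of a kcal/mol. Zero-point energy is left out of the electronic energies, while a hydrogen moves in this step.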